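What do the drawn structures alone tell about this step? In `C[N:7]([CH:9]=O)[C:3](=O)[NH2:8]` the nitrogen N7 carries three groups: a methyl group, the formyl carbon C9 with its oxygen, and the carbonyl carbon C3. C3 in turn bears an oxygen and the amino nitrogen N8. The products are `C[N:7]=[C:3]=O` and `O=[CH:9][NH2:8]`. Reading one side against the other, the amino nitrogen must change its partner. N8-C9 forms. N7-C9 breaks, and C3-N8 breaks as well. N7-C3, drawn single in the reactant, rises to a double bond in the methyl-bearing product. The four reacting atoms N7, C3, N8 and C9 form a ring of four atoms at the saddle point.

A sceptic now asks what a barrier for such a step means. A barrier is always tied to a level of theory, and to a starting point from which it is counted. Which are they here? For what comes next, the level is B3LYP-D3(BJ)/def2-SVP in the gas phase and the energies are given in electronic energy, unless something else is named; a barrier is counted from the minimum at the reactant end of the path. The saddle point and the minima on both sides were optimised at that level, and every other level is a single point on those structures.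

Three things have to be known. How does the barrier respond when the dispersion term is taken out? How does it respond when the level is exchanged for another one? And how high is the barrier at each level?

On the dispersion term the calculation gives a direct answer: at B3LYP-D3(BJ)/def2-SVP, in electronic energy, the D3(BJ) dispersion term moves the barrier, counted from the minimum at the reactant end of the path, by 0.4 kcal/mol, which counts as about the same.

Next comes the exchange of the level itself. According to the calculation, in electronic energy in the gas phase, the change from B3LYP-D3(BJ)/def2-SVP to M06-2X/def2-TZVP//B3LYP-D3(BJ)/def2-SVP moves the barrier, counted from the minimum at the reactant end of the path, by 0.4 kcal/mol, which counts as about the same.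

With the shifts known, the heights themselves can be set side by side, and the calculation finds that, keeping the structures of the saddle point and of the minima on both sides as B3LYP-D3(BJ)/def2-SVP gave them, the barrier in electronic energy above the minimum at the reactant end of the path in the gas phase is 56.0 kcal/mol at B3LYP-D3(BJ)/def2-SVP, 55.6 kcal/mol at B3LYP/def2-SVP and 56.4 kcal/mol at M06-2X/def2-TZVP.

One question remains: where does the product end of the path lie against the reactant end? Starting with the geometry's own level, the calculation gives a 19.9 kcal/mol reaction energy in electronic energy between the minima at the two ends of the path at B3LYP-D3(BJ)/def2-SVP in the gas phase. With the dispersion term left out it gives an 18.5 kcal/mol reaction energy in electronic energy between the minima at the two ends of the path at B3LYP/def2-SVP//B3LYP-D3(BJ)/def2-SVP in the gas phase. The remaining level yields a 19.5 kcal/mol reaction energy in electronic energy between the minima at the two ends of the path at M06-2X/def2-TZVP//B3LYP-D3(BJ)/def2-SVP in the gas phase.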